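The reactant end of the path holds the nitrile ylide `CC[C:6]#[N+:9][CH2-:4]` and the alkene `C[C:7](C)=[CH:2]OC(F)(F)F`, and the drawn product is `CC[C:6]1=[N:9][CH2:4][C@@H:2](OC(F)(F)F)[C:7]1(C)C`. In the ylide, C6 carries an ethyl group and a triple bond to N9, and N9 bears the formal positive charge. N9 is also joined to the methylene carbon C4, which bears the formal negative charge. In the alkene, C7 carries two methyl groups and a double bond to C2, while C2 carries one hydrogen and the oxygen of the trifluoromethoxy group. The step drawn here, read from left to right, is a 1,3-dipolar cycloaddition of a nitrile ylide to an alkene. Two bonds form, C6-C7 and C4-C2. C6-C7 links the former nitrile carbon to the carbon with the two methyl groups, and C4-C2 links the methylene carbon to the carbon with the trifluoromethoxy group. C7-C2 drops to a single bond. C4-N9 is drawn as a single bond on both sides of the arrow. In the product, C6 carries a double bond to N9, C7 carries four bonds to carbon, and C2 is drawn with a defined configuration. The ethyl group stays on C6, the two methyl groups stay on C7, and the trifluoromethoxy group stays on C2. The product molecule has a five-membered ring with one nitrogen atom and no formal charges; the ylide brings three of the ring atoms and the alkene brings two.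

By bond order is meant the Wiberg bond order in the IAO basis. Where does the transition state lie? The transition state is reached at 38% of the stretch of the path in which the bonds change. How far have the bond changes come at that point? Judged by how far the bond changes have come at the transition state, 25% on average (under 40% early, over 60% late), the transition state is early; the per cent of the stretch says where it lies on the way, which is another measure. The level here is B3LYP-D3(BJ)/def2-SVP in the gas phase and the kind of energy electronic energy, save where another is named; a barrier is measured from the complex of the two partners. Along the path, the distances to look at are C6-C7 and C4-C2. How high does the energy stand at the transition state, and what do C6-C7 and C4-C2 measure there? 38% of the way along the stretch of the path in which the bonds change the electronic energy at B3LYP-D3(BJ)/def2-SVP in the gas phase lies 12.7 kcal/mol above the complex of the two partners; C6-C7 measures 2.37 Å (bond order 0.24), C4-C2 measures 2.48 Å (0.24). In the calculation, the climb to this transition state comes out as a 12.7 kcal/mol barrier above the complex of the two partners, in electronic energy at B3LYP-D3(BJ)/def2-SVP in the gas phase, beside a 13.4 kcal/mol barrier above the complex of the two partners, in electronic energy at ωB97M-V/def2-TZVP//B3LYP-D3(BJ)/def2-SVP in the gas phase. The path runs in one stage. What do C6-C7 and C4-C2 measure further along the path? 98% of the way along the stretch of the path in which the bonds change the electronic energy at B3LYP-D3(BJ)/def2-SVP in the gas phase lies 43.9 kcal/mol below the complex of the two partners; C6-C7 measures 1.75 Å (bond order 0.88), C4-C2 measures 1.64 Å (0.94). At 98% of that stretch the path is not yet at its end: the energy there lies 19.1 kcal/mol above the minimum at the product end of the path. The calculation gives a reaction energy of -63.0 kcal/mol between the minima at the two ends of the path, in electronic energy at B3LYP-D3(BJ)/def2-SVP in the gas phase. This step's reaction energy is better taken from ωB97M-V/def2-TZVP, which on the same geometries gives -72.6 kcal/mol.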